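In `Clc1ccc(CC[S@H+:7][SiH2-:4])cc1>>Clc1ccc(CC[S:7][SiH3:4])cc1`, S7 of the reactant bears three partners: H7, Si4 and a chain of two methylene groups that leads to a benzene ring with a chlorine atom para to the chain. Si4 bears two further hydrogens besides S7. The step drawn here, read from left to right, is a shift of a hydrogen from sulfur to silicon in the Lewis adduct of a silylene with a single thiol molecule, the second half of the insertion into the S-H bond, computed in the gas phase. The reacting atoms are S7, Si4 and H7. The reactant is drawn with separated formal charges, plus on S7 and minus on Si4, and S7 is drawn as a stereocentre with a defined configuration. In the product, S7 has two partners, Si4 and the chain, and Si4 has three hydrogens, one of them the former H7. Neither formal charge remains there, and S7 is no stereocentre in that structure. One bond forms and one breaks: Si4-H7 forms, and S7-H7 breaks in the same step. The structures are the gas-phase ones throughout, and a solvent model is laid on them in single-point calculations; barriers are heights above the reactant at its lowest located minimum; one level serves throughout, B3LYP-D3(BJ)/def2-SVP, and the energies are electronic. This step's barrier is 14.8 kcal/mol in the gas phase and 17.1 kcal/mol in a conductor-like polarizable continuum model of toluene; that makes a shift of +2.3 kcal/mol. Taking the 141 counted steps of the class together, the same change of medium shifts the barrier by +2.0 kcal/mol in the median, and by +1.5 kcal/mol to +2.4 kcal/mol in eight of ten; this step, itself not counted, lies within that span. Turning to a further step of this class, the barrier in the conductor-like model of toluene is estimated as the one in the gas phase plus 2.0 kcal/mol, plus or minus 0.5 kcal/mol (so far does the span reach from its median); such a margin leaves the continuum model's own error aside. Taking this step as the case, 14.8 kcal/mol plus 2.0 kcal/mol is 16.8 kcal/mol; computed in the conductor-like model of toluene, the barrier is 17.1 kcal/mol, so that 0.3 kcal/mol lies between the two, inside the margin; the barrier in the gas phase, left as it is, lies 2.3 kcal/mol from the value computed in the conductor-like model of toluene.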